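`C[C@@H:6]1[CH:7]=[C:5](C(F)F)[CH2:2][C:1](=O)[O:8]1`

Let me read the ring before anything else. C6 carries a methyl group. C5 carries the difluoromethyl group. C1 is the carbonyl carbon of the ester group, and O8 is the ring oxygen of that ester. C2 is a methylene between C1 and C5. C7 is the ring carbon between C5 and C6, and the ring double bond joins it to C5. The ring has six atoms. I have the atoms; now the step as drawn: `C[C@@H:6]1[CH:7]=[C:5](C(F)F)[CH2:2][C:1](=O)[O:8]1>>C/[CH:6]=[CH:7]/[C:5](C(F)F)=[CH2:2].O=[C:1]=[O:8]`.

As drawn, from left to right, this step is a retro-hetero-Diels-Alder loss of carbon dioxide from a 3,6-dihydro-2-pyranone to a diene.

Now the bookkeeping. Two bonds break: C2-C1 and C6-O8. Both touch the ester group, one at its carbonyl carbon and one at its ring oxygen. Those two cuts split the ring into two fragments. One fragment is C1 with its two oxygens, and O8-C1 rises to a double bond, which gives carbon dioxide. The other fragment holds C2, C5, C7 and C6 in a row. In that row C2-C5 rises to a double bond, C7-C6 rises to a double bond, and C5-C7 drops to a single bond. That leaves the diene, with the methyl group at the C6 end, the difluoromethyl group on C5, and C2 as a methylene end. The count is settled: two bonds break, four change order, and none forms between atoms that were apart.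

Now for what a forecaster expected from these structures alone. From the structures one would expect a single cyclic transition state, with no intermediate on the way. The forecaster thought C6-O8 the weaker of the two breaking bonds. It reasoned that the methyl group and the adjacent alkene would stabilise positive character at C6 as that bond lengthens. The forecaster argued that O8 would acquire carboxylate-like negative character. The forecaster reasoned that C2-C1 would have little reason to stretch first. It expected C6-O8 to run ahead of C2-C1 along the path. The forecaster judged that the energy change would be close to neutral, so the transition state should be central. It reasoned that the barrier would have to pay for partly breaking a strong bond next to the carbonyl.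

Time to walk the path. I fix the terms before any number: energies are given in electronic energy at B3LYP-D3(BJ)/def2-SVP in the gas phase, unless something else is named, and a barrier is counted from the minimum at the reactant end of the path. The bond orders are of Wiberg's kind, in the IAO basis.

I watch two bonds only, C2-C1 and C6-O8. They are the ones that break. What do they look like at a point on the climb? In the calculation, 25% into the stretch of the path in which the bonds change, the electronic energy at B3LYP-D3(BJ)/def2-SVP in the gas phase stands at 27.8 kcal/mol above the minimum at the reactant end of the path; C2-C1 is 1.56 Å long (bond order 0.89), C6-O8 is 1.90 Å long (0.63).

I keep those values in mind and go to the top of the path. Where does it lie? The transition state lies at 54% of the stretch of the path in which the bonds change. How high is it? That saddle point carries a barrier of 36.9 kcal/mol in electronic energy above the minimum at the reactant end of the path at B3LYP-D3(BJ)/def2-SVP in the gas phase. The other figure to set beside it is a barrier of 42.8 kcal/mol in electronic energy above the minimum at the reactant end of the path at ωB97M-V/def2-TZVP//B3LYP-D3(BJ)/def2-SVP in the gas phase. The blind forecast of 40.0 kcal/mol for the barrier in electronic energy above the minimum at the reactant end of the path at B3LYP-D3(BJ)/def2-SVP in the gas phase was 3.1 kcal/mol too high.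

Placement: the blind forecast that the transition state would be central holds: judged by how far the bond changes have come, the transition state is central.

Next question: do the two bonds go together, or one after the other? I take them one at a time. C6-O8 is half changed at 40% of the stretch of the path in which the bonds change, and C2-C1 is half changed at 63% of that stretch. As for their sequence, the blind forecast that C6-O8 would change before C2-C1 along the path holds: along the path C2-C1 lags behind C6-O8.

Then the form of the path as a whole. The forecast that the path would run in one stage holds: along the path the bonds change in one stage.

I go on past the top and look at the same two bonds once more. On the far side, 74% into the stretch of the path in which the bonds change, the electronic energy at B3LYP-D3(BJ)/def2-SVP in the gas phase stands at 31.6 kcal/mol above the minimum at the reactant end of the path; C2-C1 is 2.03 Å long (bond order 0.30), C6-O8 is 2.37 Å long (0.08). The point at 74% of that stretch is not the path's end: its energy stands 31.3 kcal/mol above the minimum at the product end of the path. The calculation gives the step a 0.3 kcal/mol reaction energy in electronic energy between the minima at the two ends of the path at B3LYP-D3(BJ)/def2-SVP in the gas phase.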